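In `C1CC1[N+:5](=[CH2:6])[O-:1].CC(=O)N(C)C[C:3]#[CH:8]>>CC(=O)N(C)C[C:3]1=[CH:8][O:1][N:5](C2CC2)[CH2:6]1`, a cyclopropyl group sits on N5, the positively charged nitrogen of the left-hand molecule, while O1 carries the negative formal charge and C6 is a methylene end. In the other molecule, C8 is the terminal alkyne carbon with its hydrogen, and C3 carries a methylene group leading to an amide nitrogen that bears a methyl and an acetyl group. The drawing joins C6 to C3 and O1 to C8, and these two new bonds close a five-membered ring in the product, with the cyclopropyl group still on N5 and the side chain still on C3. C6-N5 drops to a single bond, and C3-C8, drawn triple on the left, stands double on the right. The step drawn here, read from left to right, is a 1,3-dipolar cycloaddition of a nitrone to an alkyne. At the saddle point the reacting atoms form a ring of five atoms: O1, N5, C6, C3 and C8.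

This saddle point and the minima on both sides were optimised at B3LYP-D3(BJ)/def2-SVP, and the other two levels discussed are single points on those structures. The structures stay fixed throughout, and only the energy evaluated on them changes. A barrier for this step is always a barrier at some named level. How high is it at the level of the optimisation, and what reaction energy belongs to it? What do the two single points give, and by how much do their barriers differ from the first?

The setting, unless another is named: electronic energy, B3LYP-D3(BJ)/def2-SVP, the gas phase, with a barrier measured from the separated molecules. The calculation finds a barrier of 8.9 kcal/mol in electronic energy above the separated molecules at B3LYP-D3(BJ)/def2-SVP in the gas phase. The step as a whole carries a -51.2 kcal/mol reaction energy in electronic energy between the separate, relaxed molecules of the two sides at B3LYP-D3(BJ)/def2-SVP in the gas phase.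

What does the same saddle point give at PBE0-D3(BJ)/def2-TZVP? Single points on those geometries yield a barrier of 11.8 kcal/mol in electronic energy above the separated molecules at PBE0-D3(BJ)/def2-TZVP//B3LYP-D3(BJ)/def2-SVP in the gas phase. For the whole step, the corresponding figure is a -53.7 kcal/mol reaction energy in electronic energy between the separate, relaxed molecules of the two sides at PBE0-D3(BJ)/def2-TZVP//B3LYP-D3(BJ)/def2-SVP in the gas phase. In electronic energy in the gas phase, the change from B3LYP-D3(BJ)/def2-SVP to PBE0-D3(BJ)/def2-TZVP//B3LYP-D3(BJ)/def2-SVP raises the barrier, counted from the separated molecules, by 2.9 kcal/mol.

And at ωB97X-D/def2-TZVP, the second single point on these structures? The saddle point now stands at a barrier of 15.4 kcal/mol in electronic energy above the separated molecules at ωB97X-D/def2-TZVP//B3LYP-D3(BJ)/def2-SVP in the gas phase. The minima of the two sides come out with a -50.9 kcal/mol reaction energy in electronic energy between the separate, relaxed molecules of the two sides at ωB97X-D/def2-TZVP//B3LYP-D3(BJ)/def2-SVP in the gas phase. In electronic energy in the gas phase, the change from B3LYP-D3(BJ)/def2-SVP to ωB97X-D/def2-TZVP//B3LYP-D3(BJ)/def2-SVP raises the barrier, counted from the separated molecules, by 6.5 kcal/mol.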